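Student: In this rearrangement, what moves where, and how high is the climb?

Tutor: Start from the drawn reactant, `[H]/[N:4]=[C:8](\C)[C:1](C)([C:2]#C)[OH:9]`. C1 carries a methyl group, the hydroxyl group made of O9 and H9, and the ethynyl group, which is attached through C2. Its neighbour C8 is the imine carbon: it carries a methyl group and is doubly bonded to N4, which bears one hydrogen. In the product, `C#[C:2][C:8](C)([NH2:4])[C:1](C)=[O:9]`, the ethynyl group sits on C8, N4 has become an amino nitrogen, and C1 is a ketone carbon. Four bonds are therefore redrawn. C1-C2 breaks and C8-C2 forms, which shifts the ethynyl group to the neighbouring carbon. O9-H9 breaks and N4-H9 forms, which hands the hydrogen from oxygen to nitrogen. Alongside, C1-O9 rises to a double bond and C8-N4 drops to a single bond. The reacting atoms close a ring of six at the transition state.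

What would one guess from the structures alone? The forecaster reasoned that the oxygen must push electron density toward C1 as the ethynyl group departs, and that its hydrogen would turn acidic only as this proceeds. It reasoned likewise that the nitrogen would become a ready acceptor only once the imine double bond is being used up. The forecaster therefore expected the carbon skeleton to move while the hydroxyl group stays intact, with the hydrogen sliding across afterwards. It pictured a transition state midway through the migration, and it expected a single saddle that would separate two recognisable stages. On the height, the forecaster thought that the ethynyl carbon could bridge the two carbons through its pi system and that the methyl groups would ease the bridging, yet it judged a shift coupled to a hydrogen transfer to be demanding in the absence of any medium.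

Now walk along the path. Two conventions are needed: bond orders are Wiberg bond orders in the IAO basis, and energies are given in electronic energy at B3LYP-D3(BJ)/def2-SVP in the gas phase, unless something else is named, and a barrier is counted from the minimum at the reactant end of the path.

Look at the hydrogen H9 and its two partners on the way up the climb. There, 27% into the stretch of the path in which the bonds change, the electronic energy at B3LYP-D3(BJ)/def2-SVP in the gas phase stands at 31.9 kcal/mol above the minimum at the reactant end of the path; C8-C2 is 2.18 Å long (bond order 0.11), N4-H9 is 1.09 Å long (0.69), C1-C2 is 1.58 Å long (0.84), O9-H9 is 1.66 Å long (0.19). On the sequence: the blind forecast that C1-C2 would change before O9-H9 along the path does not hold: along the path O9-H9 changes before C1-C2. For the two bonds to hydrogen, along the path O9-H9 and N4-H9 change together.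

Where does the saddle stand? By the calculation, the transition state lies at 52% of the stretch of the path in which the bonds change. On its position: the blind forecast that the transition state would be central does not hold: judged by how far the bond changes have come, the transition state is late.

How high is it? The calculation gives a barrier of 38.0 kcal/mol in electronic energy above the minimum at the reactant end of the path at B3LYP-D3(BJ)/def2-SVP in the gas phase. On the same geometries it gives a barrier of 40.1 kcal/mol in electronic energy above the minimum at the reactant end of the path at ωB97M-V/def2-TZVP//B3LYP-D3(BJ)/def2-SVP in the gas phase. On the height: the blind forecast of 33.0 kcal/mol for the barrier in electronic energy above the minimum at the reactant end of the path at B3LYP-D3(BJ)/def2-SVP in the gas phase came out 5.0 kcal/mol too low.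

Beyond the saddle, turn to the ethynyl carbon C2 and its distances to the two carbons on either side of it. On the far slope, 76% into the stretch of the path in which the bonds change, the electronic energy at B3LYP-D3(BJ)/def2-SVP in the gas phase stands at 29.2 kcal/mol above the minimum at the reactant end of the path; C8-C2 is 1.84 Å long (bond order 0.62), N4-H9 is 1.02 Å long (0.86), C1-C2 is 2.01 Å long (0.21), O9-H9 is 2.05 Å long (0.04).

That leaves the question of how the path as a whole is built. On its shape: the blind forecast that the path would run in two stages does not hold: the path runs in one stage.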